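What could be seen before any number existed? The forecaster had the drawn reactant `[CH2:1]=[CH:5][O:4][CH2:9][C:3](=[CH2:6])Br`, the drawn product `C=C(Br)CCC=O`, the list of bonds that change, and the word that the ring of six reacting atoms at the saddle point is a boat. It had no energy, no distance and no bond order.

The drawings alone say this. C1-C6 forms and O4-C9 breaks. C5-O4 rises to a double bond, and so does C9-C3. C1-C5 drops to a single bond, and C3-C6 does likewise. The bromine stands on C3, the middle carbon of the three-carbon piece made of C9, C3 and C6.

How did the forecaster get from there to a barrier? The forecaster reasoned that all the bonds would shift in one pass around the six-atom ring, with no intermediate. It thought that the bromine would touch the barrier only weakly, since C3 lies at neither end of the two bonds that are made and broken. The forecaster assumed a reference value for the chair form of such an ether, and it expected the boat to lie above that through eclipsing and a repulsion between the facing ends of the two fragments.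

And the geometry? The forecaster reasoned that no group would steady a developing charge at C1 or C6, so the reorganisation of the bonds should be fairly even. It expected the boat to be less compact than the chair, with the forming carbon-carbon contact somewhat stretched and the breaking carbon-oxygen contact somewhat shortened by comparison. As to place on the path, the forecaster concluded that the transition state would be central.

Now the calculation, one question after another. Is the optimised structure a true saddle point of this rearrangement? It carries a single imaginary frequency of 498i cm-1, and along the path the bonds change in one stage.

What is the distance across the closing gap? The optimised saddle point has C1-C6 measuring 2.34 Å at the transition state, against C1-C6 measuring 1.54 Å at the product end of the path. The blind forecast of 2.30 Å for C1-C6 at the transition state was 0.04 Å too short, which counts as a hit.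

What of the bond to oxygen? The ether link begins with O4-C9 measuring 1.41 Å at the reactant end of the path, and the saddle point shows O4-C9 measuring 1.89 Å at the transition state. On this second distance, the forecast of 1.95 Å for O4-C9 was 0.06 Å too long, which counts as a hit.

Distances say nothing yet about how much bonding is left, and that needs a definition: by bond order is meant the Wiberg bond order in the IAO basis, by charge the IAO charge, at B3LYP-D3(BJ)/def2-SVP. On that footing C1-C6 has covered 33% of the way to its product bond order at the transition state, and O4-C9 has covered 52% of the way to its product bond order. The four bonds that only change their order also have to be asked about. The computed structure gives a C5-O4 bond order of 1.39 and a C9-C3 bond order of 1.37. Beside them stand a C1-C5 bond order of 1.51 and a C3-C6 bond order of 1.51. Where does that place the saddle point along the path? For the pair that is made and broken, the two forming and breaking bonds have made 43% of their change in bond order on average. The blind forecast that the transition state would be central holds: the saddle point is central.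

The energy remains, and an energy means nothing until its convention is fixed: what follows is electronic energy with zero-point energy at ωB97M-V/def2-TZVP on geometries from B3LYP-D3(BJ)/def2-SVP in the gas phase wherever nothing else is named, with each barrier counted from the minimum at the reactant end of the path. The path computed for this step runs through the boat saddle point, though the chair is lower in energy. How does the path end? The rearrangement comes with a -18.3 kcal/mol reaction energy in electronic energy with zero-point energy between the minima at the two ends of the path at ωB97M-V/def2-TZVP//B3LYP-D3(BJ)/def2-SVP in the gas phase. How high is the climb, and how much does the answer hang on the functional? The same geometries were used throughout: on the geometries optimised at B3LYP-D3(BJ)/def2-SVP, the saddle point's and those of the minima on both sides, the barrier in electronic energy with zero-point energy above the minimum at the reactant end of the path in the gas phase comes to 28.9 kcal/mol at B3LYP-D3(BJ)/def2-SVP, 29.0 kcal/mol at B3LYP/6-31G(d), 34.6 kcal/mol at M06-2X/6-31G(d), 34.7 kcal/mol at M06-2X/def2-TZVP and 33.5 kcal/mol at ωB97M-V/def2-TZVP. Regarding the height, the blind forecast of 35.0 kcal/mol for the barrier in electronic energy with zero-point energy above the minimum at the reactant end of the path at ωB97M-V/def2-TZVP//B3LYP-D3(BJ)/def2-SVP in the gas phase was 1.5 kcal/mol too high, which counts as a hit.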